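The ring of reacting atoms at the saddle point of `C1C[N+:1]([O-:5])=[CH:4]C1.c1cc([C:6]#[CH:3])co1>>c1cc([C:6]2=[CH:3][O:5][N:1]3CCC[C@@H:4]32)co1` has five atoms: C4, N1, O5, C3 and C6. The step drawn here, read from left to right, is a 1,3-dipolar cycloaddition of a nitrone to an alkyne.

In `[O-:5][N+:1]1=[CH:4]CCC1` the nitrogen N1 carries the oxygen O5 and stands in a double bond to the carbon C4; both N1 and C4 belong to a drawn ring of five atoms that also holds three methylene groups. In `[CH:3]#[C:6]c1ccoc1` a triple bond joins C6 to the terminal carbon C3, and C6 bears a furan ring. Two bonds form between the partners, C4-C6 and O5-C3. C4-N1 drops to a single bond. C6-C3 is drawn as a double bond in `C1=C(c2ccoc2)[C@H]2CCCN2O1`.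

The saddle point and the minima on both sides were optimised at B3LYP-D3(BJ)/def2-SVP; B3LYP-D3(BJ)/6-31G(d) and PBE0-D3(BJ)/def2-TZVP are single points on those geometries. How high does the saddle point stand at each of these levels? How much energy lies between the two sides of the reaction? How far do the numbers differ from one level to another?

Here the level is B3LYP-D3(BJ)/def2-SVP in the gas phase, energies are told in electronic energy and a barrier is measured from the separated molecules, save where something else is named. The barrier in electronic energy above the separated molecules in the gas phase, always with the saddle point and the minima on both sides as optimised at B3LYP-D3(BJ)/def2-SVP, comes to 9.1 kcal/mol at B3LYP-D3(BJ)/def2-SVP, 8.7 kcal/mol at B3LYP-D3(BJ)/6-31G(d) and 11.6 kcal/mol at PBE0-D3(BJ)/def2-TZVP.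

Now the two sides of the reaction, with the two starting molecules on the left and the bicyclic product on the right. The geometry's own level yields a -50.2 kcal/mol reaction energy between the separate, relaxed molecules of the two sides, in electronic energy at B3LYP-D3(BJ)/def2-SVP in the gas phase. The first single-point level yields a -52.1 kcal/mol reaction energy between the separate, relaxed molecules of the two sides, in electronic energy at B3LYP-D3(BJ)/6-31G(d)//B3LYP-D3(BJ)/def2-SVP in the gas phase. The second single-point level yields a -51.3 kcal/mol reaction energy between the separate, relaxed molecules of the two sides, in electronic energy at PBE0-D3(BJ)/def2-TZVP//B3LYP-D3(BJ)/def2-SVP in the gas phase.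

Which way, and by how much, does each single-point barrier lie from the barrier at the geometry's own level? With B3LYP-D3(BJ)/def2-SVP as the reference, B3LYP-D3(BJ)/6-31G(d)//B3LYP-D3(BJ)/def2-SVP moves the barrier, counted from the separated molecules, by no more than 0.4 kcal/mol, in electronic energy in the gas phase: the two values count as about the same. With B3LYP-D3(BJ)/def2-SVP as the reference, PBE0-D3(BJ)/def2-TZVP//B3LYP-D3(BJ)/def2-SVP gives a barrier, counted from the separated molecules, that is 2.5 kcal/mol higher, in electronic energy in the gas phase.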